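`c1ccc([C:1]#[N+:2][CH2-:8])cc1.c1cc([C:7]#[CH:3])co1>>c1ccc([C:1]2=[N:2][CH2:8][CH:3]=[C:7]2c2ccoc2)cc1`

`[CH:1]#[N+:2][CH2-:8].c1cc([C:7]#[CH:3])co1>>c1cc([C:7]2=[CH:3][CH2:8][N:2]=[CH:1]2)co1`

Each of the two reactions drawn here, read from left to right, is a 1,3-dipolar cycloaddition of a nitrile ylide to an alkyne.

The phenyl member and the hydrogen member differ at a single place: C1 of the nitrile ylide carries a phenyl group in the phenyl member and a hydrogen atom in the hydrogen member. That group stands directly on a reacting atom: C1 is one end of a new bond. In each ylide, C1 is triply bonded to N2, which bears a formal positive charge, and N2 is singly bonded to the methylene carbon C8, which bears a formal negative charge. Both members share one alkyne, a furan ring joined to the alkyne carbon C7 through a ring carbon that is not bonded to the ring oxygen; the other alkyne carbon, C3, is terminal and bears a hydrogen atom. Two bonds form in each reaction: C1-C7 joins the ylide carbon to the furan-bearing alkyne carbon, and C8-C3 joins the methylene end to the terminal alkyne carbon. No bond breaks as drawn. C7-C3, a triple bond in the alkyne, is drawn as a double bond in the product, and C1 and N2 are likewise joined by a double bond there. Each product is a neutral five-membered ring holding one nitrogen atom and four carbon atoms. Its ring runs C1, N2, C8, C3, C7, with C8 as a methylene group, the furan ring on C7 and the phenyl group or hydrogen atom on C1.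

The kind of energy and the level stay the same throughout: electronic energy, at B3LYP-D3(BJ)/def2-SVP; for either member a barrier is the height above the separated molecules; a gap is called only where it is larger than 1.0 kcal/mol; no structure is optimised anew in the solvent model: the geometries are the gas-phase ones. In the gas phase the barrier is 4.6 kcal/mol for the phenyl member and 7.4 kcal/mol for the hydrogen member; between the two lies a gap of 2.8 kcal/mol, the phenyl member being the lower. The phenyl member's barrier stands at 5.6 kcal/mol and the hydrogen member's at 8.4 kcal/mol in a conductor-like polarizable continuum model of toluene; the gap is 2.8 kcal/mol, and the lower barrier is the phenyl member's. The barriers move by +1.0 kcal/mol for the phenyl member and by +1.0 kcal/mol for the hydrogen member between the gas phase and the conductor-like model of toluene; the gap, the hydrogen member's barrier less the phenyl member's, stays at +2.8 kcal/mol: no move, to the tenth. Taking the counted pairs of the class together, 136 pairs of 153 reactions, 1.0 kcal/mol is the median size of a barrier's move and 0.3 kcal/mol that of a gap's; eight of ten gaps move by 0.5 kcal/mol or less; of the 99 pairs whose gap is called in the gas phase, the order is kept in the conductor-like model of toluene by 94, turned round by none and too close to call for 5; this pair is one of those counted. When a further pair of the class is taken up, take the gap in the gas phase as the estimate of the gap in the conductor-like model of toluene, usually to within 0.5 kcal/mol; against a gap's 0.3 kcal/mol, a barrier's own median move is 1.0 kcal/mol: twice as much or more; none of these numbers says how accurate the continuum model is. For this pair the gap's move is 0.0 kcal/mol: within the 0.5 kcal/mol of eight in ten; and the order stands: the lower barrier is the phenyl member's in the gas phase and in the conductor-like model of toluene.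

How often such an estimate holds was counted on some computed cases of the class; for further cases it may hold less often.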